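I start from what the forecaster could see. It had the two drawn molecules, the list of bonds that change, the method and the medium. It had no number from the calculation.

I lay out the structures for myself. Partner A is `N/[CH:2]=[CH:9]\N`, which bears C2 and C9, and partner B is `N[CH:1]=[O:3]`, which bears C1 and O3. The whole step is `N[CH:1]=[O:3].N/[CH:2]=[CH:9]\N>>N[C@H:1]1[O:3][C@H:2](N)[CH:9]1N`. Two new bonds are needed. C1-C9 forms. O3-C2 forms. That gives a ring of four atoms, with one oxygen in it. Each ring carbon carries an amino group in the product.

Now the forecaster's line of thought. The forecaster reasoned that C1 should be the electrophilic end of the carbonyl group. It thought that the amino group on C1 would blunt that electrophilic character. The forecaster pictured the alkene with its two amino groups as a strong carbon nucleophile. It held that a symmetric four-centre approach would be forbidden by orbital symmetry. So the forecaster expected an uneven closure, with C9 reaching for C1 while O3 would still stand off from C2. On that reasoning the carbon-carbon contact should be the tighter of the two at the saddle point, and the carbon-oxygen contact should be the wider one. For the energy, the forecaster argued that a forbidden approach and a weak carbonyl acceptor should cost a lot, and that the two amino groups on the alkene should take some of that cost back. For the position of the saddle point, the forecaster reasoned that the four-membered ring and the lost conjugation of the amide would leave little driving force. It therefore expected overall progress that would be neither early nor late.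

I turn to the geometry. The calculation gives a saddle point with C1-C9 at 1.65 Å and O3-C2 at 2.38 Å at the transition state. For scale, the finished ring has a C1-C9 distance of 1.54 Å at the product end of the path and an O3-C2 distance of 1.46 Å. The saddle point carries a single imaginary frequency of 450i cm-1.

How far has each bond come? I need a convention here: bond orders are Wiberg bond orders in the IAO basis and charges are IAO charges. By the calculation, C1-C9 has made 79% of its change in bond order at the transition state. By the same count, O3-C2 has made 22% of its change in bond order. On the sequence, along the path O3-C2 lags behind C1-C9. As an average, the two forming bonds have made 50% of their change in bond order on average at the transition state. On the flow of charge, the calculation finds that partner A has given up 0.52 e of charge at the transition state. The oxygen is where I look next, and the calculation gives it a charge of -0.47 e on O3 at the reactant end of the path and a charge of -0.70 e on O3 at the transition state.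

Now the energy. One convention before any value: barriers are counted from the separated molecules; unless something else is named they are given in electronic energy, in the gas phase, at B3LYP-D3(BJ)/def2-SVP. I split the climb into what each molecule pays and what the pair gets back. In the calculation, the 16.8 kcal/mol of electronic energy to distort partner A, the 40.1 kcal/mol of electronic energy to distort partner B and the electronic interaction energy of -20.5 kcal/mol between them add up to the barrier of 36.4 kcal/mol in electronic energy above the separated molecules at B3LYP-D3(BJ)/def2-SVP in the gas phase.

Now I go guess by guess. On the height of the climb: the blind forecast of 36.0 kcal/mol for the barrier in electronic energy above the separated molecules at B3LYP-D3(BJ)/def2-SVP in the gas phase came out 0.4 kcal/mol too low, which counts as a hit. On the carbon-carbon contact: the blind forecast of 2.05 Å for C1-C9 at the transition state came out 0.40 Å too long. On the carbon-oxygen contact: the forecast of 2.45 Å for O3-C2 came out 0.07 Å too long, which counts as a hit. On where the saddle point lies along the path: the blind forecast that the transition state would be central holds: the saddle point is central.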